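Question: Which bonds between the labelled atoms have to be made and broken in `Fc1cccc(C[S:9][O:4][CH2:3][C:1]#[CH:2])c1>>Fc1cccc(C[S@:9]([CH:2]=[C:1]=[CH2:3])=[O:4])c1`, and what stands at those atoms on each side?

The step drawn here, read from left to right, is a [2,3]-sigmatropic rearrangement of a propargylic sulfenate to an allenyl sulfoxide.

C2-S9 is the new bond on the product side, and C3-O4 is the bond that is gone. The reactant is a propargylic sulfenate: S9 carries two single bonds, one to O4 and one to the methylene carbon of a benzyl group whose ring bears a fluorine atom meta to that methylene. O4 links S9 to C3, a methylene carbon joined to C1, and C1 is triply bonded to C2, the alkyne end, which carries one hydrogen. The product is an allenyl sulfoxide: S9 carries O4, C2 and the benzylic methylene carbon, and it is drawn with a defined configuration. O4-S9 rises to a double bond, and S9 is the sole partner of O4. C2-C1 drops from a triple to a double bond, C1-C3 rises to a double bond, and the chain of C2, C1 and C3 is an allene with C1 in the middle, one hydrogen on C2 and two on C3. At the transition state S9, O4, C3, C1 and C2 form a ring of five atoms.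

The geometries come from B3LYP-D3(BJ)/def2-SVP and stay the same at both levels; by reaction energy is meant the difference between the reactant and the product, each at its lowest located minimum; all energies are electronic energies in the gas phase. At B3LYP-D3(BJ)/def2-SVP this step's reaction energy is 2.4 kcal/mol; at ωB97M-V/def2-TZVP it is -4.5 kcal/mol: a shift of -6.9 kcal/mol; the two levels give the reaction energy opposite signs. Over 89 counted steps of this class, the median shift is -7.8 kcal/mol, with eight of ten between -9.2 kcal/mol and -6.7 kcal/mol; this step is among those counted and lies inside that span. For a further step of this class, its reaction energy at B3LYP-D3(BJ)/def2-SVP less 7.8 kcal/mol stands for the one at ωB97M-V/def2-TZVP, give or take 1.4 kcal/mol, that span's farthest reach from its median; such a margin covers the move from one level to the other and says nothing of the error left at the second. This step by the rule: 2.4 kcal/mol less 7.8 kcal/mol comes to -5.4 kcal/mol; the calculation at ωB97M-V/def2-TZVP has -4.5 kcal/mol; the two values lie 0.9 kcal/mol apart, inside the margin.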